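Start with what you can read straight off the drawing: `N#CC[N:9]=[N+:5]=[N-:6].C[C:2]#[C:3]c1ccccc1Cl>>C[c:2]1[n:9](CC#N)[n:5][n:6][c:3]1-c1ccccc1Cl`. Where does each group sit? N9 is the end of the azide chain that carries a cyanomethyl group, N5 stands in the middle, and N6 at the other end carries no substituent. On the alkyne, C2 carries a methyl group, and C3 carries a phenyl ring with chlorine on the carbon next to the point of attachment.

The step drawn here, read from left to right, is a 1,3-dipolar cycloaddition of an azide to an alkyne.

Which bonds must form? Two of them, N9-C2 and N6-C3. The product is a five-membered ring of three nitrogens and two carbons. In it, the methyl-bearing carbon is bonded to the nitrogen with the cyanomethyl group.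

The saddle point and the minima on both sides were optimised at B3LYP-D3(BJ)/def2-SVP in gas phase, and every other level in this case is a single point on those geometries. So what is open? How high is the barrier for this step? What does each of the other levels give? And how large is each shift?

Before you read any energy, unless the sentence names something else, read every energy as electronic energy at B3LYP-D3(BJ)/def2-SVP in the gas phase and every barrier as measured from the separated molecules. For the optimised saddle point, the calculation finds a barrier of 14.8 kcal/mol in electronic energy above the separated molecules at B3LYP-D3(BJ)/def2-SVP in the gas phase.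

Now go one name at a time. One level keeps the basis set and leaves off the dispersion term. There the step has a barrier of 22.7 kcal/mol in electronic energy above the separated molecules at B3LYP/def2-SVP//B3LYP-D3(BJ)/def2-SVP in the gas phase. Next, swap the basis set and keep everything else. That single point returns a barrier of 18.4 kcal/mol in electronic energy above the separated molecules at B3LYP-D3(BJ)/def2-TZVP//B3LYP-D3(BJ)/def2-SVP in the gas phase. Two further levels use that same basis set under other functionals. One of them yields a barrier of 18.2 kcal/mol in electronic energy above the separated molecules at PBE0-D3(BJ)/def2-TZVP//B3LYP-D3(BJ)/def2-SVP in the gas phase. The other comes out with a barrier of 20.0 kcal/mol in electronic energy above the separated molecules at ωB97M-V/def2-TZVP//B3LYP-D3(BJ)/def2-SVP in the gas phase.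

What about the other end of the step? Going from the two reactants to `Cc1c(-c2ccccc2Cl)nnn1CC#N`, the computed step has a reaction energy that comes to -72.7 kcal/mol in electronic energy between the separate, relaxed molecules of the two sides at B3LYP-D3(BJ)/def2-SVP in the gas phase. Take the levels in the same sequence. The next one brings a reaction energy that comes to -63.9 kcal/mol in electronic energy between the separate, relaxed molecules of the two sides at B3LYP/def2-SVP//B3LYP-D3(BJ)/def2-SVP in the gas phase. Then you have a reaction energy that comes to -64.1 kcal/mol in electronic energy between the separate, relaxed molecules of the two sides at B3LYP-D3(BJ)/def2-TZVP//B3LYP-D3(BJ)/def2-SVP in the gas phase. After it stands a reaction energy that comes to -74.6 kcal/mol in electronic energy between the separate, relaxed molecules of the two sides at PBE0-D3(BJ)/def2-TZVP//B3LYP-D3(BJ)/def2-SVP in the gas phase. The row closes with a reaction energy that comes to -73.3 kcal/mol in electronic energy between the separate, relaxed molecules of the two sides at ωB97M-V/def2-TZVP//B3LYP-D3(BJ)/def2-SVP in the gas phase.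

Back to the barrier, and now you set each level against the geometry's own, in the same sequence. Beginning on the same basis set, set against B3LYP-D3(BJ)/def2-SVP, B3LYP/def2-SVP//B3LYP-D3(BJ)/def2-SVP raises the barrier, counted from the separated molecules, by 7.9 kcal/mol; both barriers are in electronic energy in the gas phase. With the basis set swapped, set against B3LYP-D3(BJ)/def2-SVP, B3LYP-D3(BJ)/def2-TZVP//B3LYP-D3(BJ)/def2-SVP raises the barrier, counted from the separated molecules, by 3.6 kcal/mol; both barriers are in electronic energy in the gas phase. Under the second functional, set against B3LYP-D3(BJ)/def2-SVP, PBE0-D3(BJ)/def2-TZVP//B3LYP-D3(BJ)/def2-SVP raises the barrier, counted from the separated molecules, by 3.4 kcal/mol; both barriers are in electronic energy in the gas phase. And for the final level in the row, set against B3LYP-D3(BJ)/def2-SVP, ωB97M-V/def2-TZVP//B3LYP-D3(BJ)/def2-SVP raises the barrier, counted from the separated molecules, by 5.2 kcal/mol; both barriers are in electronic energy in the gas phase.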